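`Fc1c(F)c(F)c([N:1]=[N+:7]=[N-:5])c(F)c1F.FC(F)(F)[C:3]#[CH:2]>>Fc1c(F)c(F)c(-[n:1]2[n:7][n:5][cH:2][c:3]2C(F)(F)F)c(F)c1F`

`CC(C)(C)[N:1]=[N+:7]=[N-:5].FC(F)(F)[C:3]#[CH:2]>>CC(C)(C)[n:1]1[n:7][n:5][cH:2][c:3]1C(F)(F)F`

One class holds both reactions shown: taken from left to right as drawn, either one is a 1,3-dipolar cycloaddition of an azide to an alkyne.

The single change between the two reactions is the group on N1: a pentafluorophenyl ring in the pentafluorophenyl member, a tert-butyl group in the tert-butyl member. On the left-hand side of each reaction stand two separate molecules. One is the azide, an open chain N1, N7, N5 with formal charges drawn on N7 and N5. The other is the alkyne, identical in both members, whose triple bond joins C2, which carries hydrogen, to C3, which carries a trifluoromethyl group. On the right-hand side of each stands one molecule, with a five-membered ring running N1, N7, N5, C2, C3 and back to N1. Two bonds form, N1-C3 and N5-C2, and these close the ring. As drawn, no bond between the labelled atoms breaks. The triple bond between C2 and C3 has no counterpart on the right-hand side, where these two atoms are ring neighbours, and the formal charges of the azide are gone as well. The changed group is attached to N1 on both sides, directly on an atom that receives a new bond. In the pentafluorophenyl member a ring carbon makes that attachment and the five fluorine atoms stand further off, on the other ring carbons; in the tert-butyl member a carbon bearing three methyl groups makes it. On the right-hand side the group stands on the ring atom next to C3, the carbon with the trifluoromethyl group.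

Only the level changes; the reaction energies stay electronic and in the gas phase; two reaction energies within 1.0 kcal/mol of each other are too close to call; otherwise the more negative one is named as the lower; at neither level is a structure relaxed again: reactants and products stand as optimised at B3LYP-D3(BJ)/def2-SVP; right-hand side less left-hand side, taken between the separate, relaxed molecules of the two sides: that is either member's reaction energy.

Taken at B3LYP-D3(BJ)/def2-SVP, the reaction energy is -73.0 kcal/mol in the pentafluorophenyl member's case and -76.4 kcal/mol in the tert-butyl member's, so that the tert-butyl member lies 3.4 kcal/mol lower.

The pentafluorophenyl member's reaction energy at B3LYP-D3(BJ)/def2-TZVP amounts to -64.7 kcal/mol, the tert-butyl member's to -66.1 kcal/mol, so that the tert-butyl member lies 1.4 kcal/mol lower.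

The difference, the tert-butyl member's reaction energy less the pentafluorophenyl member's, is what a formal exchange would cost or give: the tert-butyl member's reaction forwards together with the pentafluorophenyl member's backwards.

The pentafluorophenyl member's reaction energy shifts by +8.3 kcal/mol between B3LYP-D3(BJ)/def2-SVP and B3LYP-D3(BJ)/def2-TZVP; the tert-butyl member's shifts by +10.3 kcal/mol; the difference reads -3.4 kcal/mol at B3LYP-D3(BJ)/def2-SVP and -1.4 kcal/mol at B3LYP-D3(BJ)/def2-TZVP and so changes by 2.0 kcal/mol.

For 697 counted pairs from 504 reactions of the class, the median sizes are 8.3 kcal/mol for the shift of a reaction energy and 0.5 kcal/mol for the change of a difference; in eight pairs out of ten the change stays at 0.9 kcal/mol or less; for the 438 pairs that can be ranked at B3LYP-D3(BJ)/def2-SVP, the ranking at B3LYP-D3(BJ)/def2-TZVP is the same in 390, reversed in none and too close to call in 48; this pair was itself counted for the class.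

On a further pair from this class, no correction is applied: the difference at B3LYP-D3(BJ)/def2-SVP is taken over at B3LYP-D3(BJ)/def2-TZVP, and eight times out of ten that misses by 0.9 kcal/mol or less; in 390 of the 438 ranked pairs the lower member stays the same; for a single reaction energy the median shift is 8.3 kcal/mol: at least twice a difference's 0.5 kcal/mol; the 0.9 kcal/mol reflects how the differences scatter, not how accurate either level is.

This pair's own difference changes by 2.0 kcal/mol between the two settings, outside the rule's 0.9 kcal/mol; at B3LYP-D3(BJ)/def2-SVP as at B3LYP-D3(BJ)/def2-TZVP, the lower reaction energy belongs to the tert-butyl member.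

How often such an estimate holds was counted on some computed cases of the class; for further cases it may hold less often.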